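What does it take to bring the two ends of this open chain together? The step as drawn is `C/[N:7]=[C:1](\C)[CH-:3][N+:9]#[C:5]c1cccc(F)c1>>C[n:7]1[c:1](C)[cH:3][n:9][c:5]1-c1cccc(F)c1`. As drawn, from left to right, this step is a ring closure of a C-imidoyl nitrile ylide to an imidazole.

Start at the left end of the chain. N7 carries a methyl group and is double-bonded to C1, which carries a second methyl group. C1 is joined to C3, the carbon with one hydrogen and the formal negative charge. C3 is joined to N9, the nitrogen with the formal positive charge. N9 is triple-bonded to C5, and C5 carries the fluorinated phenyl ring.

Which bonds have to change? C5-N7 is the one bond that forms, and none breaks. C3-C1 gains double-bond character and C1-N7 drops to a single bond. C5-N9 is drawn triple on the left and double on the right. The product ring holds five atoms and carries both methyl groups and the fluorinated phenyl ring.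

How close do the two ends stand at the saddle point? The optimised structure has a C5-N7 distance of 2.72 Å at the transition state. The closed ring has a C5-N7 distance of 1.38 Å at the product end of the path.

What has happened to the bonding at that point? To answer this we turn to the electrons, and the charges are IAO charges and the bond orders are of Wiberg's kind, in the IAO basis, at B3LYP-D3(BJ)/def2-SVP. The saddle point has C5-N7 with a bond order of 0.13 at the transition state, and C5-N7 stands at 5% of its change in bond order. Along the chain stand C3-C1 with a bond order of 1.17, C5-N9 with a bond order of 2.20 and C1-N7 with a bond order of 1.69. Where does this point lie between reactant and product? The transition state is early.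

What charges do the two ends carry as they approach? The calculation assigns C5 with a charge of 0.04 e at the reactant end of the path and N7 with a charge of -0.34 e. The saddle point carries C5 with a charge of 0.18 e at the transition state and N7 with a charge of -0.36 e.

How high is the climb to this saddle point? Barriers are counted from the reactant at its lowest located minimum; unless something else is named they are given in electronic energy, in the gas phase, at ωB97M-V/def2-TZVP//B3LYP-D3(BJ)/def2-SVP. In the calculation, on the geometries optimised at B3LYP-D3(BJ)/def2-SVP, the saddle point's and those of the minima on both sides, the barrier in electronic energy above the reactant at its lowest located minimum in the gas phase comes to 1.3 kcal/mol at B3LYP-D3(BJ)/def2-SVP, 0.8 kcal/mol at PBE0-D3(BJ)/def2-SVP, 2.4 kcal/mol at ωB97X-D/6-311+G(d,p), 2.0 kcal/mol at ωB97X-D/def2-SVP and 2.2 kcal/mol at ωB97M-V/def2-TZVP.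

Does a surrounding medium change the height? As computed, going from the gas phase to the SMD (solvation model based on density) continuum model of acetonitrile at B3LYP-D3(BJ)/def2-SVP, in electronic energy, moves the barrier, counted from the reactant at its lowest located minimum, by 1.0 kcal/mol, which counts as about the same. For the other solvent, going from the gas phase to the SMD (solvation model based on density) continuum model of toluene at B3LYP-D3(BJ)/def2-SVP, in electronic energy, moves the barrier, counted from the reactant at its lowest located minimum, by 0.6 kcal/mol, which counts as about the same.

Where does the step end? The closed imidazole stands at the end of the path, with a reaction energy of -67.4 kcal/mol in electronic energy between the separate, relaxed molecules of the two sides at ωB97M-V/def2-TZVP//B3LYP-D3(BJ)/def2-SVP in the gas phase.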